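The question is which bonds change in `CCC(=O)[C:3]1=[CH:2][CH:7]=[CH:9][S:6][C:4]1(C)C>>CCC(=O)[C:3](/[CH:2]=[CH:7]\[CH:9]=[S:6])=[C:4](C)C` and how high the barrier of that step is computed to be.

No pair of separate atoms has to be joined, and the one bond to break is S6-C4. As drawn, from left to right, this step is a six-electron ring opening of a 2H-thiopyran, in which the bond from sulfur to the saturated ring carbon breaks, to an open-chain thiocarbonyl compound with a cis middle double bond.

The reactant holds a six-membered ring of S6, C4, C3, C2, C7 and C9, with double bonds at C3-C2 and C7-C9. C4 carries two methyl groups and is bonded to S6 and C3. C3 carries a propanoyl group through its carbonyl carbon. C2, C7 and C9 each carry one hydrogen, and S6 has no substituent beyond its two ring bonds.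

In the open-chain product, S6-C9 rises to a double bond, and S6 is now a terminal thiocarbonyl sulfur on C9. C4-C3 rises to a double bond, and C4 is now an alkene carbon bearing its two methyl groups. C2-C7 rises to a double bond, the cis one of the chain. C3-C2 drops to a single bond, and C7-C9 drops to a single bond.

Counted from the reactant at its lowest located minimum: electronic energies, gas phase, geometries from B3LYP-D3(BJ)/def2-SVP throughout. This step's barrier reads 24.3 kcal/mol at B3LYP-D3(BJ)/def2-SVP and 31.1 kcal/mol at ωB97M-V/def2-TZVP, a move by +6.8 kcal/mol. In its class the 290 steps computed alike have a median move of +8.0 kcal/mol; eight of ten of those steps lie between +7.2 kcal/mol and +8.5 kcal/mol: this step lies under the lower end of that span. The barrier at ωB97M-V/def2-TZVP of a next step computed alike is estimated by its barrier at B3LYP-D3(BJ)/def2-SVP with the class's median added, give or take 0.8 kcal/mol: it held in eight of ten or more of these steps. With no median added, this step's two barriers, 24.3 kcal/mol and 31.1 kcal/mol, are 6.8 kcal/mol apart; the median puts the sum at 32.3 kcal/mol, a distance of 1.2 kcal/mol: outside the allowance. The 290 steps counted include this step.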